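Which bonds change in the step `C/[C:3](=[N:9]\C1CC1)[N-:1][N+:4]#[C:6]c1ccc(Br)cc1>>C[c:3]1[n:9](C2CC2)[c:6](-c2ccc(Br)cc2)[n:4][n:1]1`, and what sits at each reacting atom? The step drawn here, read from left to right, is a ring closure of an N-imidoyl nitrile imine to a 4H-1,2,4-triazole.

C3 carries a methyl group and is joined to N9 by a double bond. N9 carries a cyclopropyl group. C3 is also joined by a single bond to N1, which bears the formal negative charge. N1 is bonded to N4, which bears the formal positive charge, and N4 is joined to C6 by a triple bond. C6 carries a para-bromophenyl group. The five atoms N9, C3, N1, N4 and C6 make up an open chain, with N9 at one end and C6 at the other.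

One new bond is drawn, C6-N9, and it joins the two ends of that chain. No bond breaks. In the product `C[c:3]1[n:1][n:4][c:6](-c2ccc(Br)cc2)[n:9]1C1CC1`, C6-N9 closes a five-membered ring. Written in one Kekulé form, the ring has three further changes: C3-N9 drops to a single bond, N1-C3 rises to a double bond, and C6-N4 drops to a double bond. N9 now bears C3, C6 and the cyclopropyl group, and it is neutral. C6 now bears N9, N4 and the para-bromophenyl group. N1 and N4 now carry no formal charge.

In this class one molecule passes through the saddle point; its barriers here are measured from the reactant at its lowest located minimum, at B3LYP-D3(BJ)/def2-SVP, gas phase, on that level's own geometries and harmonic frequencies. No vibration is ever at rest; what all of them keep at absolute zero is the zero-point energy, and its change enters the barrier. With zero-point energy the barrier of this step reads 4.7 kcal/mol, in electronic energy 5.0 kcal/mol: they differ by the correction, -0.3 kcal/mol. In the 65 steps counted for this class the median correction is -0.5 kcal/mol, four in five from -0.6 kcal/mol to -0.4 kcal/mol; this step's correction lies over that range. The electronic barrier of a further step, lowered by 0.5 kcal/mol, estimates the barrier with zero-point energy; the margin, 0.1 kcal/mol, was enough for at least four in five counted steps. The rule's answer for this step is 4.5 kcal/mol, the calculated barrier 4.7 kcal/mol; they part by 0.2 kcal/mol: outside the margin.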